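`C[CH:9]=[N+:8]=[N-:5].C1COC([C:1]#[N:4])O1>>C[C@@H:9]1[N:8]=[N:5][N:4]=[C:1]1C1OCCO1`

`[CH2:9]=[N+:8]=[N-:5].C1COC([C:1]#[N:4])O1>>C1COC([C:1]2=[N:4][N:5]=[N:8][CH2:9]2)O1`

Read from left to right, both reactions drawn here are of one class: each is a 1,3-dipolar cycloaddition of a diazo compound to a cyano group.

The single change: C9 bears a methyl group in the methyl member, and a hydrogen atom sits in that place in the hydrogen member. The varied group stands directly on C9, a reacting atom. Everything else in the two drawings is shared.

Molecules, for my notes: the methyl member starts from diazoethane, the hydrogen member from diazomethane. In each, the chain runs C9, N8, N5, with a formal plus charge on N8 and a formal minus charge on the terminal N5. The partner is the same in both: a five-membered ring of three carbons and two oxygens, and the ring carbon between the two oxygens carries the cyano group, C1 triple-bonded to N4.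

Two bonds form, C9-C1 and N5-N4, and no drawn bond breaks. C9-N8 drops to a single bond. C1-N4 is drawn triple in the reactant and double in the product.

Products: C9, N8, N5, N4 and C1 make a new five-membered ring, uncharged as drawn, with the oxygen ring still on C1. Its C9 is a saturated carbon, bearing hydrogen and methyl in the methyl member, two hydrogens in the hydrogen member.

For either member a barrier is the height above the separated molecules; every barrier below is an electronic energy in the gas phase; the geometries come from B3LYP-D3(BJ)/def2-SVP for both levels; at 1.0 kcal/mol or less a gap counts as too close to call.

For the methyl member the barrier at M06-2X/def2-TZVP is 16.2 kcal/mol, for the hydrogen member it is 17.9 kcal/mol: the methyl member has the lower one, by 1.7 kcal/mol.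

At ωB97M-V/def2-TZVP one finds a barrier of 14.5 kcal/mol for the methyl member and of 16.6 kcal/mol for the hydrogen member, a gap of 2.1 kcal/mol with the methyl member as the lower.

Between M06-2X/def2-TZVP and ωB97M-V/def2-TZVP the two barriers move by -1.7 kcal/mol (the methyl member) and -1.3 kcal/mol (the hydrogen member); the gap, the hydrogen member's barrier less the methyl member's, goes from +1.7 kcal/mol to +2.1 kcal/mol: a move of 0.4 kcal/mol.

For the 47 pairs counted in this class, which 39 reactions make up, barriers move by 1.3 kcal/mol in the median, gaps by 0.4 kcal/mol, each taken without its sign; in eight of ten pairs the gap moves by 1.2 kcal/mol at most; the order that is called at M06-2X/def2-TZVP, in 37 pairs, stands at ωB97M-V/def2-TZVP in 35, is turned round in none and is too close to call in 2; the count holds this pair too.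

Where a further pair of the class comes in, carry the gap over from M06-2X/def2-TZVP to ωB97M-V/def2-TZVP unchanged and allow 1.2 kcal/mol, which covers eight cases of ten; a single barrier is another matter: its median move, 1.3 kcal/mol, is at least twice the gap's, 0.4 kcal/mol; the 1.2 kcal/mol comes from the spread of the gaps' moves and holds nothing of the error of either level.

This pair's own move of the gap, 0.4 kcal/mol, lies within the 1.2 kcal/mol of eight in ten; the methyl member has the lower barrier at M06-2X/def2-TZVP and at ωB97M-V/def2-TZVP alike: the order holds.

How often such an estimate holds was counted on some computed cases of the class; for further cases it may hold less often.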